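`CCC(=O)C(C)(C)[C:8]#[CH:7].C[S:9][OH:4]>>CCC(=O)C(C)(C)/[CH:8]=[CH:7]/[S@:9](C)=[O:4]`

`COC(=O)OC(C)(C)[C:8]#[CH:7].C[S:9][OH:4]>>COC(=O)OC(C)(C)/[CH:8]=[CH:7]/[S@:9](C)=[O:4]`

Each of the two reactions drawn here, read from left to right, is a syn addition of a sulfenic acid to an alkyne over five centres, giving the vinyl sulfoxide.

What stays the same in both reactions is the partner and the reacting end of the alkyne. The partner is the sulfenic acid: a methyl group on sulfur S9, with S9 bonded to O4 and O4 carrying H4. The alkyne is terminal, with C7 at the open end carrying its own hydrogen and C8 as the inner alkyne carbon, bonded to a carbon that bears two methyl groups. In both the propanoyl member and the methoxycarbonyloxy member, C8-H4 forms, C7-S9 forms and O4-H4 breaks. C8-C7 is drawn triple in the alkyne and double in the product, and S9-O4 is drawn single in the sulfenic acid and double in the product. The one thing changed is the group on the dimethyl carbon. The propanoyl member has a ketone there, bonded through its carbonyl carbon and ending in an ethyl group. The methoxycarbonyloxy member has a carbonate there, bonded through an oxygen and ending in a methoxy group. This group stands on neither C7 nor C8: the dimethyl carbon lies between it and C8, the atom that takes up H4. Each product is a vinyl sulfoxide: S9 sits on C7 with its methyl group and O4, the former H4 sits on C8, and the changed group stays in place on the dimethyl carbon.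

The two barriers have the same kind of zero: the separated molecules; all barriers here come from one level, B3LYP-D3(BJ)/def2-SVP, in the gas phase; which barrier is the lower is said only for gaps over 1.0 kcal/mol; no structure is optimised anew for the other kind of energy: geometries and harmonic frequencies are those of B3LYP-D3(BJ)/def2-SVP; for the free energies every molecule counts as an ideal gas at 1 atm and 298.15 K; two freely moving molecules have become one body at the saddle point, which trades translation and rotation for vibration, and the free energy counts this trade where the electronic energy does not.

In electronic energy the barrier is 8.6 kcal/mol for the propanoyl member and 3.8 kcal/mol for the methoxycarbonyloxy member: the two lie 4.8 kcal/mol apart, and the methoxycarbonyloxy member has the lower barrier.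

For the propanoyl member the barrier in free energy is 19.7 kcal/mol, for the methoxycarbonyloxy member it is 15.6 kcal/mol: the methoxycarbonyloxy member has the lower barrier, by 4.1 kcal/mol.

The propanoyl member's barrier moves by +11.1 kcal/mol from electronic energy to free energy, the methoxycarbonyloxy member's by +11.8 kcal/mol: the gap (the methoxycarbonyloxy member's barrier less the propanoyl member's) goes from -4.8 kcal/mol to -4.1 kcal/mol and so moves by 0.7 kcal/mol.

Across 274 counted pairs of 197 reactions in this class, barriers move by 10.3 kcal/mol in the median, gaps by 0.3 kcal/mol, each taken without its sign; in eight of ten pairs the gap moves by 0.7 kcal/mol at most; counted over the 119 pairs whose gap is called in electronic energy: the same order in free energy in 101, the other order in none, too close to call in 18; this pair is one of those counted.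

As for a further pair of this class, the gap in electronic energy stands for the gap in free energy, give or take 0.7 kcal/mol in eight cases of ten; against a gap's 0.3 kcal/mol, a barrier's own median move is 10.3 kcal/mol: twice as much or more; these numbers leave aside how near the harmonic treatment comes to the truth.

This pair's own move of the gap, 0.7 kcal/mol, lies within the 0.7 kcal/mol that covers eight cases of ten; the methoxycarbonyloxy member has the lower barrier in electronic energy and in free energy alike: the order holds.

How often such an estimate holds was counted on some computed cases of the class; for further cases it may hold less often.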